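The reactant `COC[C@H:7]1[CH:8]=[CH:6][CH2:2][N:4]=[N:1]1` is a six-membered ring. Two neighbouring nitrogens, N1 and N4, sit in it, joined by a double bond. N1 is bonded to C7, a stereocentre that carries one hydrogen and the methoxymethyl group. N4 is bonded to C2, a ring methylene that carries two hydrogens and no other group. Between C7 and C2 lie C8 and C6, joined by a double bond, with one hydrogen on each. The oxygen of the side chain stands two bonds away from C7, with a methylene between them.

The step as drawn is `COC[C@H:7]1[CH:8]=[CH:6][CH2:2][N:4]=[N:1]1>>COC/[CH:7]=[CH:8]/[CH:6]=[CH2:2].[N:4]#[N:1]`. As drawn, from left to right, this step is a retro-Diels-Alder loss of dinitrogen from a 3,6-dihydropyridazine to a diene. The structures name the bonds involved. C7-N1 breaks and C2-N4 breaks, so the ring opens into two molecules. C7-C8 and C6-C2 each rise to a double bond. C8-C6 drops to a single bond. N4-N1 rises to a triple bond, and the two nitrogens leave as `N#N`. The carbons remain as the diene `[CH2:2]=[CH:6]/[CH:8]=[CH:7]/COC`, with the methoxymethyl group on C7 at one end and the methylene C2 at the other.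

What is open starts with the height of the climb. How high does the path stand between the ring and the two molecules? The level is B3LYP-D3(BJ)/def2-SVP in the gas phase and the energies are given in electronic energy, unless something else is named; a barrier is counted from the minimum at the reactant end of the path. Charges are IAO charges and bond orders are Wiberg bond orders in the IAO basis. The two links from ring carbon to nitrogen are the ones to look at here, C7-N1 on the side of the methoxymethyl group and C2-N4 on the side of the methylene. On the computed path, at 25% of the stretch of the path in which the bonds change the electronic energy at B3LYP-D3(BJ)/def2-SVP in the gas phase is 8.4 kcal/mol above the minimum at the reactant end of the path, with C7-N1 at 1.84 Å (bond order 0.59), C2-N4 at 1.79 Å (0.64). In the calculation the path carries a barrier in electronic energy above the minimum at the reactant end of the path at B3LYP-D3(BJ)/def2-SVP in the gas phase that comes to 8.4 kcal/mol. Beside it stands a barrier in electronic energy above the minimum at the reactant end of the path at ωB97M-V/def2-TZVP//B3LYP-D3(BJ)/def2-SVP in the gas phase that comes to 11.6 kcal/mol.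

The next question concerns position. Where among the bond changes does the transition state lie? The transition state comes at 27% of the stretch of the path in which the bonds change. Judged by how far the bond changes have come, the transition state is early.

C7 and C2 differ as drawn: C7 carries the methoxymethyl group and one hydrogen, C2 two hydrogens. That leaves the matter of sequence. Do C7-N1 and C2-N4 change together, or does one go ahead of the other? Along the path C7-N1 and C2-N4 change together. C7-N1 and C2-N4 are about equally far along at the transition state. Bond by bond, C7-N1 reaches half of its change at 33% of the stretch of the path in which the bonds change, and C2-N4 reaches half of its change at 36% of that stretch.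

One question concerns the shape of the whole path. How many stages does it have? The path runs in one stage.

The remaining thing to look at lies beyond the transition state, at the two bonds to nitrogen once more. The atoms C7, C8, C6 and C2 belong to the diene, N1 and N4 to the dinitrogen, and these two bonds are all that join the two parts. How much of C7-N1 and C2-N4 is left near the close of the stretch in which the bonds change? At 99% of the stretch of the path in which the bonds change the electronic energy at B3LYP-D3(BJ)/def2-SVP in the gas phase is 22.2 kcal/mol below the minimum at the reactant end of the path, with C7-N1 at 2.50 Å (bond order 0.05), C2-N4 at 2.56 Å (0.05). The point at 99% of that stretch is not the path's end: its energy stands 8.7 kcal/mol above the minimum at the product end of the path. The calculation assigns the step a reaction energy of -30.9 kcal/mol in electronic energy between the minima at the two ends of the path at B3LYP-D3(BJ)/def2-SVP in the gas phase.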